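Bonds to make and break in `CC[C:6]1=[CH:1][C@H:4]2[CH2:2][CH2:9][C@@H:10]1[C:7](C#N)=[C:8]2C#N>>CC[c:6]1[cH:1][cH:4][c:8](C#N)[c:7](C#N)[cH:10]1.[CH2:2]=[CH2:9]`: C4-C2 and C10-C9 break, which sets the two methylene carbons C2 and C9 free as ethylene, and C9-C2 rises to a double bond. In the reactant, C4 and C10 each carry one hydrogen and are joined by three links of two carbons each: C1 and C6 with a double bond between them, C8 and C7 with a double bond between them, and the saturated pair C2 and C9. Any two of these links, with the two carbons they share, close a six-membered ring. An ethyl group sits on C6, which is bonded to C10, and C1, bonded to C4, carries a hydrogen. A cyano group stands on each of C7 and C8, with C7 bonded to C10 and C8 bonded to C4. What is new in the arene product is a benzene ring made of C6, C1, C4, C8, C7 and C10: C4-C1, C4-C8, C6-C10 and C10-C7 gain double-bond character, and the drawn double bonds C1-C6 and C7-C8 become bonds of that benzene ring. C4 and C10 now bear one hydrogen and two ring neighbours each.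

Of this reaction's class 34 reactions are computed by us and summarised on a card (the numbers of one class's reactions, counted together); each is, as drawn, a retro-Diels-Alder loss of an alkene from a bicyclooctadiene to an arene; they all start from a bicyclooctadiene with cyano groups on both carbons of one double bond and a group on the other double bond. A barrier counts from the minimum at the reactant end of the path; all energies are electronic, at ωB97M-V/def2-TZVP//B3LYP-D3(BJ)/def2-SVP in the gas phase. Half of the card's barriers lie under 36.8 kcal/mol, half over it; the middle eight tenths reach from 36.2 kcal/mol to 37.2 kcal/mol. Tried on its own members, each left out in turn, the median of the others misses the calculated barrier by 0.4 kcal/mol on the mean; 100% of these estimates lie within two kcal/mol. Made without this reaction, the estimate is 36.8 kcal/mol. 37.1 kcal/mol is the barrier from this reaction's own calculation. That lies at the upper edge of the span of the card's middle eight tenths, within 0.1 kcal/mol of that end. At 0.3 kcal/mol too low, the estimate's miss is smaller than the card's mean error of 0.4 kcal/mol. Of the two breaking bonds the card counts, in each reaction, the shorter and the longer; at the saddle point, the shorter breaking bond (C10-C9 here) spans 2.08 Å to 2.11 Å over the card's middle eight tenths, is estimated at 2.10 Å and calculated at 2.11 Å; the longer breaking bond (C4-C2 here) spans 2.12 Å to 2.16 Å over the card's middle eight tenths, is estimated at 2.13 Å and calculated at 2.13 Å.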